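The first reaction is drawn as `C[C:10](C)([NH:2][CH:8](N)[OH:7])[CH3:6]>>C[C:10](C)=[NH:2].N[CH:8]=[O:7].[CH4:6]`, and the second reaction as `C=[C:3]([O:13][CH3:11])[N:5](N)N>>N[N:5](N)[CH3:11].C=[C:3]=[O:13]`. A synthetic chemist reads a scheme by its groups and then by its bonds, so start with the groups.

The first reaction starts from `C[C:10](C)([NH:2][CH:8](N)[OH:7])[CH3:6]`. One end of it is a tert-butyl group: C10 is the quaternary carbon, with three methyl groups on it, and one of those methyl groups carries the label C6. C10 is also bonded to N2, a nitrogen that holds one hydrogen. N2 in turn sits on C8. C8 carries four things: N2, an amino group, the hydroxyl oxygen O7 and one hydrogen. H7 is the hydroxyl hydrogen on O7. So one carbon holds two nitrogens and an oxygen, and that carbon is joined through N2 to the tert-butyl carbon. Hydrogens sit on the three methyl groups, on N2, on C8, on the amino group and on O7. Of all those, H7 is the one that changes partner.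

Now go round the changes. O7-H7 breaks, and H7 leaves the hydroxyl group. C8-N2 breaks, which cuts the molecule at the nitrogen. C10-C6 breaks, which takes one methyl group off the tert-butyl carbon. C6-H7 forms, so that methyl carbon ends up holding the hydroxyl hydrogen. C8-O7 rises to a double bond, and C10-N2 rises to a double bond. That leaves the imine of acetone, with C10 and N2 doubly bonded; formamide, with its amino group still on C8 and a new carbonyl at C8 and O7; and methane, built from C6 and H7. In the computed transition state the reacting atoms form a ring of six atoms, running H7, O7, C8, N2, C10, C6 and back to H7.

Each barrier is counted from the minimum at the reactant end of the path; all stand at ωB97M-V/def2-TZVP on geometries from B3LYP-D3(BJ)/def2-SVP in the gas phase. A frequency calculation at B3LYP-D3(BJ)/def2-SVP gives the zero-point and thermal terms; the temperature is 298.15 K. The first reaction's barrier in kcal/mol: electronic energy 63.1; with zero-point energy 57.5; enthalpy 57.5; free energy (harmonic, 1 atm) 57.9; free energy (low modes after Grimme, 1 M) 57.5.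

Now the second reaction, which starts from `C=[C:3]([O:13][CH3:11])[N:5](N)N`. Its methylene end is double bonded to C3. C3 also bears O13, the oxygen of a methoxy group whose methyl carbon is C11, and N5, a nitrogen with two amino groups on it. Hydrogens sit on the methylene end, on the methyl group and on the two amino groups, and none of the bonds to them changes. Two bonds break: C11-O13 and N5-C3. One bond forms: C11-N5, so the methyl group moves from oxygen to nitrogen. C3-O13 rises to a double bond. At the end N5 holds the methyl group and keeps its two amino groups, while C3, O13 and the methylene end make up ketene. In the computed transition state the reacting atoms form a ring of four atoms: C11, O13, C3 and N5.

The barrier of the second reaction, kind by kind, in kcal/mol: 61.3 (electronic energy), 59.6 (with zero-point energy), 59.2 (enthalpy), 60.4 (free energy, harmonic, 1 atm), 60.1 (free energy, low modes after Grimme, 1 M). Moving the standard state from 1 atm to 1 M leaves both free-energy barriers as they are: in each reaction one species goes in and one saddle point comes out. Apart from the standard state, the last step moves the first reaction's barrier by -0.4 and the second's by -0.3 kcal/mol: the low modes' treatment after Grimme.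

Put the two schemes next to each other and some things line up. Both drawings break a carbon-nitrogen bond at a carbon that also carries oxygen. Both put a carbon-oxygen double bond into a product: formamide in the first reaction, ketene in the second. Both send a methyl carbon to a new partner, hydrogen in the first reaction and nitrogen in the second. Other things part ways. The ring of reacting atoms has six atoms in the first reaction and four in the second. A carbon-carbon bond breaks in the first reaction alone. The first reaction carries a tert-butyl group and a hydroxyl group, and the second carries a methoxy group, a methylene end and two amino groups on one nitrogen. With the two drawings side by side, one or more of the bonds that form or break in the first reaction end at a hydrogen atom, in the second reaction none does; both start from one molecule and end as more than one; the two are paired because their electronic barriers lie within 5.0 kcal/mol, their heavy atoms within three, they share no molecule and are not of one class. The first reaction's barrier is the higher by 1.8 kcal/mol in electronic energy and the lower by 2.6 kcal/mol in free energy (low modes after Grimme, 1 M): the two have changed places. Step by step, the first reaction's barrier less the second's changes by -3.9 with zero-point energy, by +0.4 on the way to enthalpy, by -0.8 on the way to free energy and by -0.1 kcal/mol in the last step; a plus raises the first reaction's barrier against the second's. No other step moves the gap as far as zero-point energy does; in 81 of every 100 pairs of this kind (a hydrogen at the changing bonds in one reaction alone; both from one molecule to more than one) chosen as this one is, computed alike, in which one step leads at all, the same step leads. Adding zero-point energy moves the first reaction's barrier by -5.6 and the second reaction's by -1.7 kcal/mol: the first reaction's step is the lower.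

In the molecule with the tert-butyl group, O7-H7 is the bond of the hydroxyl group on C8. The drawings show fourteen bonds to hydrogen at the start of the first reaction and nine at the start of the second. Above 2,500 cm-1 the first reaction has fourteen modes in the reactant and thirteen at the saddle point, the second nine and nine; in both the first count equals the number of bonds to hydrogen atoms; O7-H7, the one bond to hydrogen that breaks in the first reaction, stands beside one such mode that is missing at its saddle point; the second reaction has no bond to hydrogen that breaks and keeps every such mode. The first reaction's zero-point step has -5.7 from the modes above 2,500 cm-1 and +0.1 kcal/mol from all other modes together, the second's +0.5 and -2.2 kcal/mol: the part of the modes above 2,500 cm-1 is the lower in the first reaction. In this pair, as in 82 of 100 of its kind, the lower zero-point step is that of the reaction with a hydrogen among the atoms whose bonds form or break; here every pair of the kind is counted, whichever step leads, and only the two zero-point steps are compared. Stretches of bonds to hydrogen make up the modes above 2,500 cm-1; the first reaction's saddle point has one such stretch fewer than the reactant, that of the bond to hydrogen that breaks, and that stretch's zero-point energy comes off the barrier; the modes above 2,500 cm-1 put 6.2 kcal/mol between the two zero-point steps, and all other modes together close 2.3 kcal/mol of that gap again.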